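Let us put the two reactants on the board: `NC(O)[N:5]=[C:1]=O` and `[CH2:6]=[CH2:3]`. In the first, C1 carries a doubly bonded oxygen and a double bond to N5. N5 in turn carries one carbon substituent, and that carbon bears an amino group, a hydroxyl group and one hydrogen. In the second we see two carbons joined by a double bond, with hydrogens and nothing else on them. We call those carbons C3 and C6, and in one of the channels a hydrogen on C3 moves; we call it H3.

Two channels share these reactants, and we draw each. Channel 1 is `NC(O)[N:5]=[C:1]=O.C=[CH2:3]>>C=[CH:3][C:1](=O)[NH:5]C(N)O`. Here C1-C3 forms, N5-H3 forms, C3-H3 breaks and N5-C1 drops to a single bond. We get one open-chain molecule, with the carbon-carbon double bond intact and the former H3 on N5.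

Channel 2 is `NC(O)[N:5]=[C:1]=O.[CH2:6]=[CH2:3]>>NC(O)[N:5]1[C:1](=O)[CH2:6][CH2:3]1`. Here C6-C1 forms, C3-N5 forms, N5-C1 drops to a single bond, and C3-C6 drops to a single bond. The product holds a four-membered ring. Its members are N5, C1, C6 and C3. In each channel the reacting atoms form a ring of four atoms at the transition state.

What would one expect from the structures alone? The forecaster reasoned that channel 2 would break nothing except the two pi bonds. It reasoned that channel 1 would have to break a strong vinylic C3-H3 bond. The forecaster judged that moving a hydrogen across a tight ring of four atoms would be far more demanding than letting a pi system attack C1. The forecaster argued that the product of channel 1 would do nothing for a transition state of that kind. The forecaster expected that channel 2 would have the lower barrier, and it guessed a size for the gap.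

Now the energies. What follows is electronic energy at B3LYP-D3/TZVP in the gas phase wherever nothing else is named, with each barrier counted from the separate reactants, each as the data set optimised it on its own. The energies are the RGD1 data set's own, at B3LYP-D3/TZVP; the set assigned each saddle point to its reaction with a trained classifier and reports no path followed from any of them at a DFT level; bond orders and charges are ours, at B3LYP-D3(BJ)/def2-SVP on the data set's geometries.

On the two barriers: the blind forecast that channel 2 would have the lower barrier holds: the barrier in electronic energy at B3LYP-D3/TZVP in the gas phase (above the separate reactants, each as the data set optimised it on its own) on channel 1, 61.1 kcal/mol, is higher than that on channel 2, 42.2 kcal/mol. The blind forecast of 10.0 kcal/mol for the gap by which channel 2 would lie below the other, both barriers taken in electronic energy at B3LYP-D3/TZVP in the gas phase (above the separate reactants, each as the data set optimised it on its own), came out 8.9 kcal/mol too small.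

Channel 2 has the lower barrier of the two channels told here. Side by side, the barrier in electronic energy at B3LYP-D3/TZVP in the gas phase (above the separate reactants, each as the data set optimised it on its own) of channel 2 lies 18.9 kcal/mol below that of channel 1.

What do the two saddle points look like? Charges are IAO charges and bond orders are Wiberg bond orders in the IAO basis, at B3LYP-D3(BJ)/def2-SVP on the data set's geometries.

Take three bonds of channel 1: C1-C3 stands at 65% of its change in bond order at the transition state of channel 1, N5-H3 stands at 31% of its change in bond order, and C3-H3 stands at 50% of its change in bond order. How do those bonds compare? C1-C3 is further along than N5-H3 at the transition state of channel 1, and at the transition state of channel 1, C1-C3 is further along than C3-H3. For this saddle point as a whole, the transition state of channel 1 is central.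

Now channel 2 and its two new bonds: C6-C1 stands at 50% of its change in bond order at the transition state of channel 2, and C3-N5 stands at 23% of its change in bond order. At the transition state of channel 2, C6-C1 is further along than C3-N5. For this saddle point as a whole, the transition state of channel 2 is early.

We look next at the charges on the two atoms of the first reactant that both channels use. The two channels are about the same in the charge on N5 and the charge on C1, all at the transition state.

Now the second reactant. Its reacting atoms carry -0.31 e on C3 at the transition state of channel 1 and 0.28 e on H3. Channel 2 has -0.35 e on C6 at the transition state of channel 2 and -0.08 e on C3.

Last, we set the two products side by side. The reaction energy in electronic energy at B3LYP-D3/TZVP in the gas phase (between the molecules of the two sides, each as the data set optimised it on its own) on channel 1, -19.1 kcal/mol, is lower than that on channel 2, -12.3 kcal/mol.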